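`N#C[C:4]#[N+:8][O-:2].COC(=O)[C:3](CO)=[CH2:7]`

The ring in which the bonds change has five atoms: C4, N8 and O2 come from one molecule, C3 and C7 from the other. The first molecule is `N#C[C:4]#[N+:8][O-:2]`, a nitrile oxide in which C4 is triply bonded to N8. N8 carries a formal positive charge, and O2, bonded to N8, carries a formal negative charge. The substituent on C4 is a cyano group, attached through its carbon. The second molecule is `COC(=O)[C:3](CO)=[CH2:7]`, an alkene whose double bond joins C3 to C7. C7 is a methylene end with two hydrogens. C3 bears two groups: a methyl ester, attached through its carbonyl carbon, and a hydroxymethyl group.

In the reaction, C4-C3 forms and O2-C7 forms, and these two new bonds close the ring. In the same step, C4-N8 drops from a triple to a double bond and C3-C7 drops to a single bond. N8 and O2 are joined by a single line on both sides of the arrow, and the formal charges on them are absent from the product as drawn.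

The product is `COC(=O)[C@:3]1(CO)[CH2:7][O:2][N:8]=[C:4]1C#N`, an isoxazoline. Its five-membered ring runs C3, C4, N8, O2, C7 and back to C3. C4 keeps the cyano group and now has its double bond to N8 within the ring. O2 stands between N8 and C7, and C7 remains a methylene carbon. The methyl ester and the hydroxymethyl group both stay on C3, which now has four carbon neighbours: C4, C7, the carbonyl carbon of the ester and the carbon of the hydroxymethyl group. The product is drawn with a defined configuration at C3.

For this reaction's class there is a card, counted over 48 reactions that we computed ourselves; as drawn, each is a 1,3-dipolar cycloaddition of a nitrile oxide to an alkene, and each has a path that joins its two ends; all of them are computed here along the path that bonds the substituted carbon of the alkene to the carbon end of the dipole, pair a nitrile oxide with a 1,1-disubstituted alkene, and vary in the group on the nitrile oxide's carbon and in the group on the acrylate carbon that bears the ester; this reaction, of which the same holds, is not among them. The level is ωB97M-V/def2-TZVP//B3LYP-D3(BJ)/def2-SVP in the gas phase, the energies are electronic, and a barrier counts from the separated molecules. Eight of ten barriers of the card lie between 9.2 kcal/mol and 14.7 kcal/mol; the median, 11.9 kcal/mol, is the estimate for this reaction. How far such an estimate carries, the members show: left out in turn and given the median of the others, they are missed by 1.8 kcal/mol on the mean; for 58% of them the estimate lies within two kcal/mol. For this reaction the calculation gives a barrier of 11.2 kcal/mol. This barrier lies inside the span in which eight of ten of the card's barriers lie. The estimate came out 0.7 kcal/mol too high, a miss smaller than the card's mean error of 1.8 kcal/mol. At the saddle point, for C4-C3 the card's middle eight tenths run from 2.20 Å to 2.29 Å; the median of all, 2.24 Å, is the estimate; the calculated length, 2.26 Å, lies 0.02 Å from it; for O2-C7 the card's middle eight tenths run from 2.11 Å to 2.25 Å; the median of all, 2.20 Å, is the estimate; the calculated length, 2.20 Å, lies 0.00 Å from it. Which of the two forming bonds is the longer, the estimate has right: C4-C3. Judged by how far the bond changes have come, the transition state is early.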